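Notes to self on one ring closure. Start with the groups on the reacting atoms, read straight off the drawing: `CCOC(=O)[C:6]#[N+:7][S-:1].C[C:8](C)=[CH:2]OC(F)(F)F>>CCOC(=O)[C:6]1=[N:7][S:1][C@H:2](OC(F)(F)F)[C:8]1(C)C`. On the left partner, C6 carries the ethyl ester group through the carbonyl carbon. C6 is triple-bonded to N7, N7 bears the formal plus charge, and S1, at the end of the chain, bears the formal minus charge. That partner is a nitrile sulfide with the ester on its carbon end. The right partner is an alkene with C8 and C2 as its double-bond carbons. C8 bears two methyl groups and no hydrogen. C2 bears one hydrogen and the trifluoromethoxy group, attached through oxygen. So the two alkene ends carry different groups, and the drawing says which end goes where. S1 ends up on C2, the carbon with the oxygen substituent. C6 ends up on C8, the carbon with the two methyl groups. Walking round the product: S1, C2, C8, C6, N7, and back to S1. The product holds a five-membered ring of one sulfur, one nitrogen and three carbons. Two bonds form in this step, C6-C8 and S1-C2. C8-C2 drops to a single bond. C6-N7 is drawn triple on the left and double on the right. The nitrogen-sulfur link is drawn single on both sides and stays in the ring. Both formal charges are absent from the product as drawn. The ester group stays on C6, which is now a ring carbon with its double bond to N7. C8 is a ring carbon with four carbon neighbours: its two methyl groups, C6 and C2. C2 has hydrogen, the oxygen of the trifluoromethoxy group, S1 and C8 as neighbours, and the product is drawn with one defined configuration there. Every atom of both partners is in the product, with nothing left over.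

Each number in a solvent rests on single points at the gas-phase geometries, in electronic energy at B3LYP-D3(BJ)/def2-SVP, and is set against the gas phase; the barrier is counted from the complex of the two partners; up to 0.5 kcal/mol counts as about the same. The calculation gives this step a barrier of 17.9 kcal/mol in the gas phase. For acetonitrile, the conductor-like model lowers the barrier by 0.2 kcal/mol; SMD raises it by 0.3 kcal/mol: both count as about the same as in the gas phase. For toluene, the conductor-like model lowers the barrier by 0.1 kcal/mol; SMD raises it by 0.6 kcal/mol: the first counts as about the same as in the gas phase. In the conductor-like model the barrier comes out about the same in acetonitrile and in toluene: 0.1 kcal/mol apart. By charge is meant the IAO charge. As drawn, the labelled atoms are S1, C2, C6, N7 and C8, the atoms of the product ring: C6-C8 and S1-C2 form, C8-C2 drops to a single bond and C6-N7 goes from triple to double. The labelled atoms bear about as much charge, whatever its sign, at the transition state as at the reactant end of the path. In every 100 steps computed alike whose labelled atoms bear about as much charge, signs aside, at the transition state, acetonitrile in the conductor-like model lowers the barrier in 46, raises it in 18 and leaves it about the same in 36: this step belongs to the 36 with about the same barrier; in SMD acetonitrile leaves this step's barrier about the same.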